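Student: In `[H]/[N:5]=[CH:6]/[CH:9]1C[C:2]1(N)[CH3:8]>>N[C:2](C/[CH:9]=[CH:6]\[NH2:5])=[CH2:8]`, where along the path does the ring bond give way, and where does the hydrogen move?

Let us begin with what the drawing shows. The reactant `[H]/[N:5]=[CH:6]/[CH:9]1C[C:2]1([CH3:8])N` is a three-membered carbon ring. One ring carbon, C2, carries an amino group and a methyl group, and C8 is the methyl carbon with H8 on it. The neighbouring ring carbon, C9, carries the imine carbon C6, which is doubly bonded to N5. Count round from H8 through C8, C2, C9 and C6 to N5 and you have six atoms, the ring of the transition state. In the product `[CH2:8]=[C:2](N)C/[CH:9]=[CH:6]\[NH2:5]` the three-membered ring is gone. The bond C2-C9 breaks. The bond C8-H8 breaks as well, and N5-H8 forms. C2-C8 rises to a double bond, C6-C9 rises to a double bond, and N5-C6 drops to a single bond.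

What would one expect from the structures alone? A forecaster reasoned that the ring bond should be weak and that the amino group would support C2 as that bond loosens. It therefore expected the ring bond to stretch a good way while the hydrogen stayed put, and it expected the hydrogen to hop only afterwards, so that the path would fall into two recognizable stages across a single transition state. Within the hydrogen transfer, the forecaster argued that nitrogen and hydrogen would be apart until the ring had opened, so that the bond from carbon to hydrogen should lengthen ahead of the new bond to nitrogen. The forecaster thought the barrier should be helped by the opening of the ring and by the amino group, but it expected the strength of the methyl bond to hydrogen and the constrained geometry to keep it up. The transition state should, in the forecaster's view, lie about midway.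

Now we walk the path, and two conventions come first. On energies, unless something else is named, an energy here is an electronic energy at B3LYP-D3(BJ)/def2-SVP in the gas phase, and a barrier is counted from the minimum at the reactant end of the path. On the bonds, bond orders are Wiberg bond orders in the IAO basis and charges are IAO charges.

Look at the three bonds that form or break, at a point on the climb: at 26% of the stretch of the path in which the bonds change the electronic energy at B3LYP-D3(BJ)/def2-SVP in the gas phase is 12.7 kcal/mol above the minimum at the reactant end of the path, with N5-H8 at 1.97 Å (bond order 0.07), C8-H8 at 1.11 Å (0.87), C2-C9 at 1.96 Å (0.54). Compare the ring bond with the two bonds to H8 there yourself.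

As for the sequence between the ring bond and the hydrogen, along the path C2-C9 changes before C8-H8, and along the path C2-C9 changes before N5-H8. On the two bonds to the hydrogen, the blind forecast that C8-H8 would change before N5-H8 along the path does not hold: along the path C8-H8 and N5-H8 change together. On the number of stages, the forecast that the path would run in two stages does not hold: along the path the bonds change in one stage.

Where is the top? The calculation says that the transition state comes at 69% of the stretch of the path in which the bonds change. On its character, the blind forecast that the transition state would be central holds: judged by how far the bond changes have come, the transition state is central.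

How high is it? The calculation gives a barrier of 19.5 kcal/mol in electronic energy above the minimum at the reactant end of the path at B3LYP-D3(BJ)/def2-SVP in the gas phase. On the same geometries it gives a barrier of 27.7 kcal/mol in electronic energy above the minimum at the reactant end of the path at ωB97M-V/def2-TZVP//B3LYP-D3(BJ)/def2-SVP in the gas phase. Against the first of these, the blind forecast of 32.0 kcal/mol for the barrier in electronic energy above the minimum at the reactant end of the path at B3LYP-D3(BJ)/def2-SVP in the gas phase came out 12.5 kcal/mol too high.

Finally look at the same three bonds at the product end of the stretch, where at 100% of the stretch of the path in which the bonds change the electronic energy at B3LYP-D3(BJ)/def2-SVP in the gas phase is -2.0 kcal/mol above the minimum at the reactant end of the path, with N5-H8 at 1.02 Å (bond order 0.83), C8-H8 at 1.90 Å (0.07), C2-C9 at 2.37 Å (0.04).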